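Both sides of this step keep the methyl ester, the isobutoxy group on the aryl ring, and the methylpyrazole carboxamide hanging from that ring by its methylene link. Here is the step: `[Pd:6]<-1([Br:3])(<-[CH2:4]=[CH:1]1C(=O)OC)([c:5]1cc(c(cc1)OCC(C)C)Cn1c(cc(C(=O)N)n1)C)<-[P:2](C(C)C)(C(C)C)C(C)C>>[Pd:6]1(<-[P:2](C(C)C)(C(C)C)C(C)C)([Br:3])<-[c:5]2(cc(c(cc2)OCC(C)C)Cn2nc(C(=O)N)cc2C)[CH2:4][C@@H:1]1C(OC)=O`

The step is the shift of an aryl carbon from palladium to a bound alkene. At the start, Pd6 holds the aryl carbon C5 and the alkene carbons C1 and C4, with the ester on C1. The origin of both geometries and energies is OrbMol v2, a neural network potential. The ligands on Pd6 at the start include triisopropylphosphine and bromide. In the drawing C5-C4 forms while Pd6-C4 breaks and Pd6-C5 loosens. At the end, C1 carries both the ester and Pd6, and C4 is a methylene between C1 and the aryl ring.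

The drawing leaves several things open. Which groups lie opposite each other on Pd6? On Pd6, C5 lies opposite Br3 at the start and C1 opposite P2 at the end; forms with the ligands rearranged were not examined. Does the alkene have to turn before the aryl carbon can reach it? At the start the alkene already lies in the plane of the other ligands, and the cost of turning it from an upright form is not counted. Does C5 leave the metal altogether? C5 stays on Pd6 at the end in a looser hold, drawn as an arrow.

Now the shape. How far does C5 travel to meet C4? C5-C4 is 2.71 Å at the start, 2.06 Å at the saddle and 1.52 Å at the end. What does the metal do with the migrating carbon along the way? Pd6-C5 is 2.02 Å at the start and 2.09 Å at the saddle point. And how does it treat the alkene end that gets taken? Pd6-C4 measures 2.33 Å at the saddle, against 2.41 Å at the start and 2.63 Å at the end. What about its hold on the other alkene carbon? Pd6-C1 runs from 2.15 Å in the transition state to 2.04 Å at the end. What becomes of the old alkene bond? At the start C1-C4 is 1.35 Å, at the saddle point 1.41 Å, at the end 1.51 Å. Do the spectator ligands take part? At the saddle point Pd6-P2 reads 2.35 Å; it is 2.28 Å at the start and 2.42 Å at the end. And the bromide? Pd6-Br3 goes from 2.54 Å at the start to 2.50 Å in the transition structure and to 2.45 Å at the end.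

OrbMol v2 approximates ωB97M-V/def2-TZVPD, and a small network taught at that level on similar steps corrected its electronic energies. Now the energies. Gas-phase electronic energy is meant, counted from the first minimum. The forward step needs a climb of 7.0 kcal/mol to the saddle point. The path started from a single starting conformer. The end form sits behind a barrier of 25.4 kcal/mol for the way back. Counted from the start, the final form is 18.4 kcal/mol lower. Just this step of the cycle was computed.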